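`FC(F)[C:2]#[N+:1][S-:5].C1CC[C:7](=[O:8])C1`

Notes to self, starting at the reacting atoms: a difluoromethyl group sits on C2 of the nitrile sulfide, and C7 of cyclopentanone lies in a five-membered carbocycle with a ring methylene group on each side of it. Drawn out, the step is `FC(F)[C:2]#[N+:1][S-:5].C1CC[C:7](=[O:8])C1>>FC(F)[C:2]1=[N:1][S:5][O:8][C:7]12CCCC2`. As drawn, from left to right, this step is a 1,3-dipolar cycloaddition of a nitrile sulfide to a carbonyl group. This way round is one of two ways in which these two partners could add; calculation alone does not settle which way such partners take in an experiment. In the nitrile sulfide the chain runs C2, N1, S5: C2 is triple-bonded to N1, N1 carries the formal plus charge and S5 the formal minus charge. In the ketone C7 is double-bonded to O8, a terminal oxygen. Two bonds form: C2-C7 links the two carbons, and S5-O8 links sulfur to oxygen. C2-N1 is drawn triple on the left and double on the right, and C7-O8 drops to a single bond. New in the product is a five-membered ring of C2, N1, S5, O8 and C7, with neither formal charge left. C7 now bears O8 and C2 and is a spiro centre shared with the carbocycle. Geometries from B3LYP-D3(BJ)/def2-SVP; on them electronic energies in the gas phase, barriers from the separated molecules. At B3LYP/def2-SVP this step's barrier is 25.1 kcal/mol, at B3LYP-D3(BJ)/def2-SVP 16.8 kcal/mol: a move by -8.3 kcal/mol. In its class the 52 steps computed alike have a median move of -7.7 kcal/mol; eight of ten of those steps lie between -9.1 kcal/mol and -6.0 kcal/mol: this step lies inside that span. The barrier at B3LYP-D3(BJ)/def2-SVP of a next step computed alike is estimated by its barrier at B3LYP/def2-SVP with the class's median added, give or take 1.7 kcal/mol: it held in eight of ten or more of these steps. With nothing added this step's barriers at B3LYP/def2-SVP and at B3LYP-D3(BJ)/def2-SVP lie 8.3 kcal/mol apart; the sum with the median, 17.4 kcal/mol, is 0.6 kcal/mol off, within the allowance. The 52 steps counted do not include this step.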